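A: Start from the drawing, `CN[C:3](=O)[C:4](=[O:1])[NH:2]O`. Two carbonyl carbons, C3 and C4, are joined to each other. C3 carries a methylamino group and its own oxygen. C4 carries O1 and the nitrogen N2, and N2 bears a hydrogen and a hydroxyl group.

B: And the products?

A: `[O+:1]#[C-:4]` and `CN[C:3](=O)[NH:2]O`. C4 leaves with O1 alone, so C4-C3 breaks and N2-C4 breaks. N2 ends up on C3, so N2-C3 forms. At the saddle point N2, C3 and C4 make a three-membered ring, with O1 outside it.

B: What would one expect from the structures alone?

A: The forecaster reasoned that the methylamino group should make C3 a poor target for N2. It thought that the hydroxyl group would make N2 a weaker nucleophile. The forecaster argued that cutting two bonds while a small ring closes should be costly, and it guessed a barrier on those grounds.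

B: And the sequence?

A: The forecaster expected C4-C3 to stretch ahead of N2-C4, since it judged that link between two carbonyl carbons to be the weakest. It thought that N2-C4 would hang on until the carbon monoxide departs. The forecaster concluded that the saddle point should come late, after much reorganisation. It pictured a path that would run in two stages through one saddle point.

B: Then conventions, so that we can walk the path.

A: For the energies, the level is B3LYP-D3(BJ)/def2-SVP in the gas phase and the energies are given in electronic energy, unless something else is named; a barrier is counted from the minimum at the reactant end of the path. For the bonds, by bond order is meant the Wiberg bond order in the IAO basis, by charge the IAO charge.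

B: Take a point on the climb and look at the three sides of the triangle.

A: 24% into the stretch of the path in which the bonds change, the electronic energy at B3LYP-D3(BJ)/def2-SVP in the gas phase stands at 67.3 kcal/mol above the minimum at the reactant end of the path; N2-C3 is 2.01 Å long (bond order 0.16), C4-C3 is 1.79 Å long (0.66), N2-C4 is 1.39 Å long (1.18).

B: Where is the top of the path?

A: In the calculation the transition state lies at 43% of the stretch of the path in which the bonds change. As to its position, the blind forecast that the transition state would be late does not hold: judged by how far the bond changes have come, the transition state is central.

B: How high is it?

A: The path's own level yields a barrier of 80.5 kcal/mol in electronic energy above the minimum at the reactant end of the path at B3LYP-D3(BJ)/def2-SVP in the gas phase. A single point on the same geometry gives a barrier of 79.6 kcal/mol in electronic energy above the minimum at the reactant end of the path at ωB97M-V/def2-TZVP//B3LYP-D3(BJ)/def2-SVP in the gas phase.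

B: So what of the height that was put forward?

A: The blind forecast of 55.0 kcal/mol for the barrier in electronic energy above the minimum at the reactant end of the path at B3LYP-D3(BJ)/def2-SVP in the gas phase came out 25.5 kcal/mol too low.

B: Now the descent. What do N2 and the departing C4 look like beyond the top?

A: 75% into the stretch of the path in which the bonds change, the electronic energy at B3LYP-D3(BJ)/def2-SVP in the gas phase stands at 49.1 kcal/mol above the minimum at the reactant end of the path; N2-C3 is 1.54 Å long (bond order 0.87), C4-C3 is 2.40 Å long (0.03), N2-C4 is 1.89 Å long (0.42).

B: Does the profile break into separate parts?

A: On the form of the path, the blind forecast that the path would run in two stages does not hold: the path runs in one stage.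

B: That leaves the two breaking bonds. Where does each pass its midpoint?

A: C4-C3 reaches half of its change at 37% of the stretch of the path in which the bonds change, and N2-C4 reaches half of its change at 61% of that stretch.

B: And what does that make of the sequence?

A: The sequence of the two cleavages: the blind forecast that C4-C3 would change before N2-C4 along the path has the numbers leaning in its favour: they put C4-C3 ahead, though not by enough on every measure for a firm call.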